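`Fc1ccc([N:6]=[N+:4]=[N-:1])cc1.CCO[C:3]#[CH:5]>>CCO[c:3]1[n:1][n:4][n:6](-c2ccc(F)cc2)[cH:5]1`

`Fc1ccc([N:6]=[N+:4]=[N-:1])cc1.C[C:3]#[CH:5]>>C[c:3]1[n:1][n:4][n:6](-c2ccc(F)cc2)[cH:5]1`

Each of the two reactions drawn here, read from left to right, is a 1,3-dipolar cycloaddition of an azide to an alkyne.

The azide partner is the same in both reactions: para-fluorophenyl azide, a chain of three nitrogen atoms with N6 bound to the aryl ring, N4 in the middle with a formal positive charge, and N1 at the free end with a formal negative charge. Both alkynes are terminal: C5 carries a hydrogen atom and is triply bonded to C3. The bond changes as drawn are also shared. N6-C5 forms, joining the aryl-bearing nitrogen to the terminal alkyne carbon. N1-C3 forms, joining the free end of the azide to the substituted alkyne carbon. No bond is drawn as breaking: the atoms of the azide chain stay connected, as do those of the alkyne unit.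

The one change between the reactions is the group on C3. In the ethoxy member it is an ethoxy group, bound through its oxygen atom, and the alkyne is ethoxyethyne. In the methyl member it is a methyl group, and the alkyne is propyne. In each case the group stands directly on a reacting atom, C3, at one end of the new bond N1-C3.

Each product holds a five-membered triazole ring of three nitrogen atoms and two carbon atoms. The aryl group remains on N6, the hydrogen atom on C5, and the varied group on C3.

A barrier means, for both members, the height above the separated molecules; gaps of 1.0 kcal/mol or less are left uncalled; no structure is optimised anew for either level: the geometries are those of B3LYP-D3(BJ)/def2-SVP; the barriers are given in electronic energy, in the gas phase.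

The ethoxy member's barrier stands at 15.6 kcal/mol and the methyl member's at 15.2 kcal/mol at B3LYP-D3(BJ)/def2-SVP; with 0.4 kcal/mol between the two, the barriers are too close to call.

The barriers at ωB97M-V/def2-TZVP are 22.6 kcal/mol for the ethoxy member and 20.9 kcal/mol for the methyl member; the gap is 1.7 kcal/mol, and the lower barrier is the methyl member's.

Set against B3LYP-D3(BJ)/def2-SVP, ωB97M-V/def2-TZVP moves the ethoxy member's barrier by +7.0 kcal/mol and the methyl member's by +5.7 kcal/mol; the methyl member's barrier less the ethoxy member's makes a gap of -0.4 kcal/mol before the change and of -1.7 kcal/mol after, a move of 1.3 kcal/mol.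

Taking the counted pairs of the class together, 510 pairs of 385 reactions, the same change of level moves a barrier by 6.0 kcal/mol in the median and a pair's gap by 0.3 kcal/mol, sizes without sign; eight of ten gaps move by 0.7 kcal/mol or less; where the gap is called at B3LYP-D3(BJ)/def2-SVP, in 267 pairs, the order holds at ωB97M-V/def2-TZVP in 231, turns in 1 and is too close to call in 35; this pair is one of those counted.

Should a further pair of this class come up, the gap at ωB97M-V/def2-TZVP is estimated as the gap at B3LYP-D3(BJ)/def2-SVP, plus or minus 0.7 kcal/mol in eight cases of ten; a barrier by itself moves by 6.0 kcal/mol in the median, at least twice as far as a gap (0.3 kcal/mol); how true either level is lies outside these numbers.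

With 1.3 kcal/mol, the move of this pair's gap lies beyond the allowance of 0.7 kcal/mol; too close to call at B3LYP-D3(BJ)/def2-SVP, the pair's order is called at ωB97M-V/def2-TZVP: the methyl member has the lower barrier.

How often such an estimate holds was counted on some computed cases of the class; for further cases it may hold less often.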